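Start with the ring of atoms in which the bonds change, and read it from the drawing: `C[N:5]=[N+:4]=[N-:7].C[C:1]#[C:3]c1ccccn1>>C[n:5]1[n:4][n:7][c:3](-c2ccccn2)[c:1]1C`. As drawn, from left to right, this step is a 1,3-dipolar cycloaddition of an azide to an alkyne.

Take the left side atom by atom. In `C[N:5]=[N+:4]=[N-:7]` the chain N5, N4, N7 carries a methyl group on N5, with a formal positive charge on N4 and a formal negative charge on N7. In `C[C:1]#[C:3]c1ccccn1` the triple bond C1-C3 has a methyl group on C1 and a pyridine ring on C3. Which atoms have to meet? Look at the right side: N5 is bonded to C1, and N7 is bonded to C3. So two bonds form, N5-C1 and N7-C3. At the saddle point the reacting atoms N5, N4, N7, C3 and C1 form a ring of five atoms.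

What is still open? How high is that saddle point, how far apart do the two ends of the path lie, and how far do these numbers differ from one level to the next? The drawing stops there, and for those numbers we turn to the calculation. The saddle point and the minima on both sides were optimised at B3LYP-D3(BJ)/def2-SVP, and every other level you meet today is a single point on those geometries. What follows is electronic energy at B3LYP-D3(BJ)/def2-SVP in the gas phase, with each barrier counted from the complex of the two partners, wherever nothing else is named.

So, how high is the saddle point? The calculation finds a 24.1 kcal/mol barrier above the complex of the two partners, in electronic energy at B3LYP-D3(BJ)/def2-SVP in the gas phase. For the whole step you get a reaction energy that comes to -71.0 kcal/mol between the minima at the two ends of the path, in electronic energy at B3LYP-D3(BJ)/def2-SVP in the gas phase.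

Now keep the structures and change the level. Begin with B3LYP/def2-SVP. Here you read a 24.9 kcal/mol barrier above the complex of the two partners, in electronic energy at B3LYP/def2-SVP//B3LYP-D3(BJ)/def2-SVP in the gas phase. The whole step comes to a reaction energy that comes to -69.3 kcal/mol between the minima at the two ends of the path, in electronic energy at B3LYP/def2-SVP//B3LYP-D3(BJ)/def2-SVP in the gas phase. And the shift? With B3LYP-D3(BJ)/def2-SVP as the reference, B3LYP/def2-SVP//B3LYP-D3(BJ)/def2-SVP moves the barrier, counted from the complex of the two partners, by no more than 0.8 kcal/mol, in electronic energy in the gas phase: the two values count as about the same.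

Next take PBE0-D3(BJ)/def2-TZVP. Ask the same two questions. The saddle point now stands at a 24.8 kcal/mol barrier above the complex of the two partners, in electronic energy at PBE0-D3(BJ)/def2-TZVP//B3LYP-D3(BJ)/def2-SVP in the gas phase. The two ends of the path give a reaction energy that comes to -75.6 kcal/mol between the minima at the two ends of the path, in electronic energy at PBE0-D3(BJ)/def2-TZVP//B3LYP-D3(BJ)/def2-SVP in the gas phase. With B3LYP-D3(BJ)/def2-SVP as the reference, PBE0-D3(BJ)/def2-TZVP//B3LYP-D3(BJ)/def2-SVP moves the barrier, counted from the complex of the two partners, by no more than 0.7 kcal/mol, in electronic energy in the gas phase: the two values count as about the same.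

What about M06-2X/6-311+G(d,p)? You find a 28.1 kcal/mol barrier above the complex of the two partners, in electronic energy at M06-2X/6-311+G(d,p)//B3LYP-D3(BJ)/def2-SVP in the gas phase. Across the step there is a reaction energy that comes to -72.1 kcal/mol between the minima at the two ends of the path, in electronic energy at M06-2X/6-311+G(d,p)//B3LYP-D3(BJ)/def2-SVP in the gas phase. With B3LYP-D3(BJ)/def2-SVP as the reference, M06-2X/6-311+G(d,p)//B3LYP-D3(BJ)/def2-SVP gives a barrier, counted from the complex of the two partners, that is 4.0 kcal/mol higher, in electronic energy in the gas phase.

One level remains, ωB97X-D/def2-SVP. Its saddle point comes out with a 27.5 kcal/mol barrier above the complex of the two partners, in electronic energy at ωB97X-D/def2-SVP//B3LYP-D3(BJ)/def2-SVP in the gas phase. For the step as a whole you have a reaction energy that comes to -78.8 kcal/mol between the minima at the two ends of the path, in electronic energy at ωB97X-D/def2-SVP//B3LYP-D3(BJ)/def2-SVP in the gas phase. With B3LYP-D3(BJ)/def2-SVP as the reference, ωB97X-D/def2-SVP//B3LYP-D3(BJ)/def2-SVP gives a barrier, counted from the complex of the two partners, that is 3.4 kcal/mol higher, in electronic energy in the gas phase.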